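The problem as set concerns the step `OC[C@H:3]([C:1]#[CH:8])[CH:6]=[O:9]>>[O+:9]#[C-:6].OC[CH:3]=[C:1]=[CH2:8]`, in which an aldehyde bearing an ethynyl group on the neighbouring carbon gives carbon monoxide and an allenyl alcohol. How high is the barrier above the reactant, and where between the two sides does the transition state stand? Bond orders (Wiberg, IAO basis) and IAO charges are ours, at B3LYP-D3(BJ)/def2-SVP on the geometries of the data set of Grambow, Pattanaik and Green, as is any energy named at that level. The saddle point and the energies at B97-D3/def2-mSVP are that set's own: enthalpies in the gas phase, each side as the set optimised it, the molecules of a side together as one complex. The set checked that the motion of the imaginary mode fits the bonds that change, and it reports no path followed down from the saddle point.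

The solution begins with the drawn structures. The formyl hydrogen H6 is bonded to C6 in the reactant and to the terminal carbon C8 in the allene. The bond C8-H6 forms, C6-H6 breaks and C3-C6 breaks. The reacting atoms H6, C6, C3, C1 and C8 make a ring of five atoms at the transition state. The hydroxymethyl group on C3 appears unchanged on both sides.

The forecaster reasoned that the alkyne could accept the hydrogen at C8 while the electrons of C3-C6 feed the new pi bond between C3 and C1. It thought that the nearly linear unit of C3, C1 and C8 would make the ring tight and so keep the barrier up. The forecaster assumed that unsaturated assistance should bring the cost below that of an unassisted loss of carbon monoxide. It expected C3-C6 to be markedly stretched, and it expected H6 to sit closer to the acyl carbon.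

On the height of the step, the calculation finds a barrier of 34.0 kcal/mol above the reactant. The blind forecast of 48.0 kcal/mol for the barrier was 14.0 kcal/mol too high. The balance between the two sides is a reaction energy of -3.5 kcal/mol, and the way back has a 37.5 kcal/mol reverse barrier above the products' complex.

The next question is the geometry of the ring. The optimised saddle point has 1.40 Å for C8-H6 and 1.43 Å for C6-H6 and 1.91 Å for C3-C6 at the transition state. For the bond to the departing hydrogen: the forecast of 1.27 Å for C6-H6 was 0.16 Å too short. As to the carbon-carbon bond, the forecast of 2.05 Å for C3-C6 was 0.14 Å too long, which counts as a hit.

How far have the bonds changed there? In bond order, on average the three forming and breaking bonds stand at 45% of their change in bond order, and at the transition state, C6-H6 and C8-H6 are about equally far along.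

In short: a barrier of 34.0 kcal/mol above the reactant at B97-D3/def2-mSVP; a central transition state.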